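`COC[C:6]1=[CH:1][CH:3]=[CH:4][C@H:8]1[B:2](C)C>>COC[C:6]1=[CH:8][C@H:4]([B:2](C)C)[CH:3]=[CH:1]1`

`C[B:2](C)[C@H:8]1[CH:4]=[CH:3][CH:1]=[C:6]1C1CC1>>C[B:2](C)[C@@H:4]1[CH:8]=[C:6](C2CC2)[CH:1]=[CH:3]1`

The two reactions drawn here belong to one class: read from left to right, each is a [1,5]-sigmatropic shift of a boryl group around a cyclopentadiene ring.

The methoxymethyl member and the cyclopropyl member share the ring and the dimethylboryl group: each reactant has a five-membered carbon ring with two double bonds and one saturated carbon, which bears one hydrogen and the boryl group. Round the ring, the atoms run C8, C6, C1, C3, C4 and back to C8; boron atom B2 stands on C8, and the double bonds are C1-C6 and C4-C3. In both members B2-C4 forms and B2-C8 breaks, which carries the boron atom from C8 to its ring neighbour C4. In the same step C4-C3 and C1-C6 each drop to a single bond, while C8-C6 and C3-C1 each rise to a double bond. The one group that is changed sits on C6: a methoxymethyl group, joined through its methylene carbon, in one member, and a cyclopropyl group, joined through a ring carbon, in the other. C6 is bonded to C8, so this group stands next to an atom that parts with boron, and no bond to boron forms or breaks at C6 itself. Each product is an isomer of its reactant: a cyclopentadiene with the dimethylboryl group on C4, the varied group on C6, and C8, bearing hydrogen alone, between them.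

The barriers are told in electronic energy, all of them at B3LYP-D3(BJ)/def2-SVP; both media are asked on one set of geometries, optimised in the gas phase; the two barriers have one kind of zero: the reactant at its lowest located minimum; which barrier is the lower is said only for gaps over 1.0 kcal/mol.

The methoxymethyl member comes to a barrier of 6.4 kcal/mol in the gas phase, the cyclopropyl member to one of 3.6 kcal/mol: the cyclopropyl member has the lower one, by 2.8 kcal/mol.

For the methoxymethyl member the barrier in a conductor-like polarizable continuum model of toluene is 6.3 kcal/mol, for the cyclopropyl member it is 3.6 kcal/mol; the cyclopropyl member's is the lower by 2.7 kcal/mol.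

The methoxymethyl member's barrier moves by -0.1 kcal/mol from the gas phase to the conductor-like model of toluene, the cyclopropyl member's by 0.0 kcal/mol; the gap between the two, counted as the cyclopropyl member's barrier less the methoxymethyl member's, changes from -2.8 kcal/mol to -2.7 kcal/mol, by 0.1 kcal/mol.

Among 71 counted pairs that 53 reactions of the class form, a single barrier moves by a median of 0.1 kcal/mol, the gap of a pair by a median of 0.1 kcal/mol, signs left aside; eight of ten gaps keep within 0.4 kcal/mol; counted over the 45 pairs whose gap is called in the gas phase: the same order in the conductor-like model of toluene in 42, the other order in none, too close to call in 3; this pair is among those counted.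

Where a further pair of the class comes in, take the gap in the gas phase as the estimate of the gap in the conductor-like model of toluene, usually to within 0.4 kcal/mol; the barriers themselves move no further in this class: 0.1 kcal/mol in the median against 0.1 kcal/mol; none of these numbers says how accurate the continuum model is.

Here the gap moves by 0.1 kcal/mol and so lies within the 0.4 kcal/mol that eight of ten keep; the cyclopropyl member has the lower barrier in the gas phase and in the conductor-like model of toluene alike: the order holds.

How often such an estimate holds was counted on some computed cases of the class; for further cases it may hold less often.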